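Begin at the reactant end of the path, before any bond has started to change. Take the whole reaction, with labels on the reacting atoms: `N#Cc1cccc(/[CH:7]=[CH:6]/[CH2:9][O:4][C:8](C(Cl)(Cl)Cl)=[NH:3])c1>>N#Cc1cccc([C@H:7]([CH:6]=[CH2:9])[NH:3][C:8](C(Cl)(Cl)Cl)=[O:4])c1`. The step drawn here, read from left to right, is a [3,3]-sigmatropic rearrangement of an allylic imidate to an amide (the Overman type).

What are you looking at on the left? The reactant is `N#Cc1cccc(/[CH:7]=[CH:6]/[CH2:9][O:4][C:8](=[NH:3])C(Cl)(Cl)Cl)c1`. Read it from the benzene ring outward. The ring carries a cyano group and, meta to it, a chain of three carbons. C7 is the chain carbon bonded to the ring, and it bears one hydrogen. C7 is double-bonded to C6, which also bears one hydrogen. C6 is bonded to C9, a methylene carbon, and C9 carries O4. O4 is bonded to C8, and C8 is double-bonded to N3, which bears one hydrogen. C8 also bears a trichloromethyl group.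

And on the right? The product is `[CH2:9]=[CH:6][C@H:7]([NH:3][C:8](=[O:4])C(Cl)(Cl)Cl)c1cccc(C#N)c1`. Now N3 sits on C7, and it keeps its hydrogen. C8 is double-bonded to O4 and still bears the trichloromethyl group, which gives you the amide. C7 bears the benzene ring, a hydrogen, N3 and C6, and the product is drawn with one configuration at C7. C6 and C9 form a vinyl group on C7, with C9 as its methylene end.

Which bonds must change? One bond forms and one breaks: N3-C7 forms, and O4-C9 breaks. What happens to the bonds between them? C8-O4 rises to a double bond, and N3-C8 drops to a single bond. On the carbon side, C9-C6 rises to a double bond, and C6-C7 drops to a single bond. All of this belongs to the same step.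

What sits on the reacting atoms themselves? Go round them once. C7 bears the benzene ring with its cyano group, and C8 bears the trichloromethyl group. N3 bears a hydrogen, C6 bears a hydrogen, and C9 bears two. O4 bears nothing beyond its bonds to C8 and C9.

And the shape at the top of the path? At the saddle point, N3, C8, O4, C9, C6 and C7 form a ring of six atoms, and that ring is a chair.

At B3LYP-D3(BJ)/def2-SVP in the gas phase: electronic energies, counted from the minimum at the reactant end of the path; a bond's progress is the share made of its change in Wiberg bond order between the path's two ends. The barrier comes to 29.7 kcal/mol, the reaction energy to -12.7 kcal/mol. The saddle point has N3-C7 at 2.23 Å (bond order 0.28) and O4-C9 at 2.04 Å (bond order 0.32). The 221 steps of its class, computed alike, have a median of 44% for how far the two forming and breaking bonds have come at the saddle point, and eight of ten lie between 41% and 47%; here it is 46% on the mean: this step lies at the upper edge of that span, within a point of its end. These steps split at their median reaction energy, -20.4 kcal/mol: the more downhill half has its saddle points at a median of 43%, the other half at 46%: 3 points apart, the more downhill half the less far along, but step by step the tie is weak (a correlation of +0.46 between reaction energy and progress; under +0.50): in this class the two halves do not part clearly; this step is of the less downhill half. From class to class: of the 167 classes computed alike, the third whose median reaction energies are the most downhill (-107.9 kcal/mol to -35.0 kcal/mol) has its classes' saddle points at a median of 26%, the middle third 39%, the third at the uphill end (-7.8 kcal/mol to +38.4 kcal/mol) 51%; this step's class, at -20.4 kcal/mol, is of the middle third; for related steps textbooks know this direction, the more downhill the earlier the saddle point, as the Hammond postulate. Of every 100 steps of this step's class 0 have the bond in N3-C7's place further along at the saddle point, 94 the one in O4-C9's place, and in 6 the two are level or no call can be made; in this step O4-C9 is the further along. In this step's class the bonds have come within 3 points of the class's median in eight of ten or more of the steps: so much to allow for on a next step of the class.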